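On seeing `Fc1[c:7]([O-:4])c(F)c(F)c(c1F)/N=N/c1c(c(F)c(F)c(F)c1F)F.C[CH2:2][Br:6]>>c1(c(F)c(c(c(F)[c:7]1[O:4][CH2:2]C)F)/N=N/c1c(F)c(c(c(c1F)F)F)F)F.[Br-:6]`, the forecaster thought of O4 as an unusually poor nucleophile for an oxygen anion. It reasoned that the charge would spread into the fluorinated ring and on through the azo link into the second ring. In kind, the step is a substitution of halide by an aryloxide. O4 is bonded to the ring carbon C7, and C2 carries Br6 and a methyl group. The bond O4-C2 forms and C2-Br6 breaks.

How high should the barrier be? The forecaster reasoned that the oxygen would gain little from giving up its charge. It expected this aryloxide to be about as stable an anion as bromide, or more so, and it expected no strong driving force. That should raise the intrinsic barrier. The forecaster judged a simple phenoxide to be the easier case and it added an allowance for the weak nucleophile. The methyl group on C2 should add a little more.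

What should the two changing bonds look like at the transition state? The forecaster reasoned that a weak nucleophile without strong driving force should give a rather late transition state. It expected a stretched C2-Br6 bond. It also expected O4-C2 to remain longer than in the product but close enough for oxygen to press in and push out the bromide.

How high is the barrier in the calculation? The neural network potential OrbMol v2 supplied the energies and geometries. Gas-phase free energy (298 K, 1 atm, Grimme's treatment of low modes) is meant, counted from the complex of both partners, where nothing else is named. The calculation gives the step a 24.9 kcal/mol barrier. The blind forecast of 23.0 kcal/mol for the barrier lies 1.9 kcal/mol under the calculated value. One initial conformer lies behind the barrier.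

How far have the bonds changed at the saddle point? GFN2-xTB provided charges and Wiberg bond orders. The saddle point shows an O4-C2 bond order of 0.41 in the transition structure and a C2-Br6 bond order of 0.39, with an O4-C7 bond order of 1.39. The three atoms of the substitution stand with O4-C2-Br6 at 163° in the transition structure.

What are the lengths of the two bonds? Take the bond that breaks. The computed structures set a C2-Br6 distance of 1.97 Å at the start of the path beside a C2-Br6 separation of 2.60 Å at the transition state. The forecast of 2.45 Å for C2-Br6 is 0.15 Å shorter than the calculated value.

That leaves the new bond. For O4-C2, the optimised structures have O4-C2 measuring 1.48 Å at the end of the path and an O4-C2 distance of 1.91 Å in the transition state. The forecast of 2.05 Å for O4-C2 is 0.14 Å longer than the calculated value. The potential mimics ωB97M-V in def2-TZVPD.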